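Start with what the forecaster could see, and what stayed hidden. It had the two structures, `C/[CH:9]=[C:6](/C)[C:3](C)=[N+:8]=[N-:1]` and `C[C:3]1=[C:6](C)[CH:9](C)[N:1]=[N:8]1`, the list of bonds that change, and the method and medium. It saw no computed number. You can read the same things from the drawings. The reactant is an open chain: C3 bears the diazo group N8 and N1, next comes C6 with its methyl group, and C6 is doubly bonded to C9, which carries a hydrogen and a methyl group. The product is a five-membered ring. What has to happen? C9-N1 forms. C9-C6 drops to a single bond, C3-C6 rises to a double bond, and C3-N8 drops to a single bond. Nothing breaks.

How did the forecast run from there? The forecaster reasoned that six electrons shift over five atoms in a pericyclic ring closure. It reasoned that one new sigma bond is won and a reactive diazo group is turned into a stable cyclic azo unit, so the step should release energy clearly. The forecaster thought the methyl groups would cost something on the way to closure and would somewhat hinder the approach of nitrogen to the alkene carbon. It expected the pericyclic character to keep the climb moderate all the same, and it assumed that compounds of this sort should close on mild warming. The forecaster concluded that a step releasing energy in a single concerted event should have its transition state early, with the new bond still long and the other ring bonds only partly changed.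

Now the calculation, beginning with geometry. The reacting atoms form a ring of five atoms at the saddle point, which has a single imaginary frequency of 434i cm-1. How long is the new bond there? The optimised structure shows a C9-N1 distance of 2.37 Å at the transition state, against a C9-N1 distance of 1.48 Å at the product end of the path. On that distance, the blind forecast of 2.15 Å for C9-N1 at the transition state was 0.22 Å too short.

Next you need an energy, and with it a convention: unless something else is named, an energy here is an electronic energy at ωB97M-V/def2-TZVP on geometries from B3LYP-D3(BJ)/def2-SVP in the gas phase, and a barrier is counted from the minimum at the reactant end of the path. The climb comes out as a barrier of 29.0 kcal/mol in electronic energy above the minimum at the reactant end of the path at ωB97M-V/def2-TZVP//B3LYP-D3(BJ)/def2-SVP in the gas phase. The blind forecast of 17.0 kcal/mol for the barrier in electronic energy above the minimum at the reactant end of the path at ωB97M-V/def2-TZVP//B3LYP-D3(BJ)/def2-SVP in the gas phase was 12.0 kcal/mol too low. Across the whole step the computed path has a reaction energy of -20.5 kcal/mol in electronic energy between the minima at the two ends of the path at ωB97M-V/def2-TZVP//B3LYP-D3(BJ)/def2-SVP in the gas phase.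

How far have the bonds come at the top? A word on terms: by bond order is meant the Wiberg bond order in the IAO basis, by charge the IAO charge, at B3LYP-D3(BJ)/def2-SVP. The new bond stands at a C9-N1 bond order of 0.36 at the transition state, and C9-N1 has made 32% of its change in bond order. Around the ring you find a C9-C6 bond order of 1.42, a C3-C6 bond order of 1.37 and a C3-N8 bond order of 1.22. Along the path the bonds change in one stage. As to where the saddle point lies on the path, the blind forecast that the transition state would be early holds: the saddle point is early.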